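What does it take for the azide in `CCC(=O)c1cnc[c:2]([N:3]=[N+:4]=[N-:6])[n:7]1>>CCC(=O)c1cnc[c:2]2[n:3][n:4][n:6][n:7]12` to close onto its ring, and how far can the drawing alone carry us?

The forecaster thought that the lone pair on N7 would reach toward N6 and bind it. Let us put a name on the step before going on.

The step drawn here, read from left to right, is an azide-tetrazole ring closure.

Now read the drawing slowly. The six-membered ring holds two nitrogens, and one of them is N7. N7 is bonded to C2, and C2 carries the chain N3, N4, N6. The propionyl group sits on the other ring carbon next to N7. On the left N4 bears a formal plus charge and N6 a formal minus charge, and on the right neither charge is drawn. One bond forms, N7-N6. The product is a five-membered ring fused onto the six-membered one. Written with alternating bonds in the new ring, C2-N3 gains double-bond character.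

With that in view, we can follow the forecaster toward a height for the climb. The forecaster reasoned that the azide would have to bend and would pay for that before the new bond paid it back. It reasoned that the propionyl group would draw electron density from the ring and make the lone pair on N7 less nucleophilic. The second ring nitrogen should draw density away too. Both effects should push the barrier up somewhat. The forecaster judged that the ring would give up only part of its delocalization, and it set its figure with that in mind.

The same reading served for the shape of the path. The forecaster pictured the N7-N6 distance at the transition state as lying between the open azide and a normal nitrogen-nitrogen bond. It expected the transition state to sit midway along the path.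

Keep those expectations in mind, and let us turn to the calculation, one item at a time.

For the energies, unless something else is named, an energy here is an enthalpy at ωB97M-V/def2-TZVP on geometries from B3LYP-D3(BJ)/def2-SVP in the gas phase and a barrier is counted from the minimum at the reactant end of the path. The calculation gives the closure a 20.2 kcal/mol barrier in enthalpy above the minimum at the reactant end of the path at ωB97M-V/def2-TZVP//B3LYP-D3(BJ)/def2-SVP in the gas phase. The blind forecast of 23.0 kcal/mol for the barrier in enthalpy above the minimum at the reactant end of the path at ωB97M-V/def2-TZVP//B3LYP-D3(BJ)/def2-SVP in the gas phase was 2.8 kcal/mol too high. The step as a whole carries a 0.6 kcal/mol reaction energy in enthalpy between the minima at the two ends of the path at ωB97M-V/def2-TZVP//B3LYP-D3(BJ)/def2-SVP in the gas phase.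

Next comes the new bond. It settles at an N7-N6 distance of 1.35 Å at the product end of the path, and the optimised structure on the way there has an N7-N6 distance of 1.92 Å at the transition state. The forecast of 1.95 Å for N7-N6 was 0.03 Å too long, which counts as a hit.

How far has the electron structure come at that point? By bond order is meant the Wiberg bond order in the IAO basis, by charge the IAO charge, at B3LYP-D3(BJ)/def2-SVP. For the two atoms being joined, the calculation has a charge of -0.30 e on N7 at the reactant end of the path and a charge of -0.16 e on N7 at the transition state. Beside them stand a charge of -0.12 e on N6 at the reactant end of the path and a charge of -0.08 e on N6 at the transition state.

Now the bonds themselves. Here the computed structure shows an N7-N6 bond order of 0.51, a C2-N3 bond order of 1.22 and an N4-N6 bond order of 2.05. N7-N6 has made 40% of its change in bond order, and along the path the bonds change in one stage. The blind forecast that the transition state would be central holds: the saddle point is central.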